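I write the step down as drawn: `COC[N:3]=[N+:8]=[N-:4].COCC[C:2]#[CH:9]>>COCC[c:2]1[n:4][n:8][n:3](COC)[cH:9]1`. I read the azide side now. N3 carries a methoxymethyl group and a drawn double bond to N8. One methylene stands between N3 and the oxygen of that group. N8 is the central nitrogen and bears the positive formal charge. N4 is the terminal nitrogen and bears the negative formal charge. N8-N4 is drawn as a double bond. Now the alkyne side. C2 carries a methoxyethyl chain, with two methylenes between C2 and the oxygen. C9 carries a hydrogen and stands at the end of the molecule. C9-C2 is drawn as a triple bond.

As drawn, from left to right, this step is a 1,3-dipolar cycloaddition of an azide to an alkyne.

I pair the atoms next. N3 goes to C9. N4 goes to C2. Two bonds form, N3-C9 and N4-C2. I check this against the right-hand side. The ring of `COCC[c:2]1[cH:9][n:3](COC)[n:8][n:4]1` holds five atoms: three nitrogens and two carbons. C2 keeps the chain and has N4 as a neighbour. C9 keeps its hydrogen and has N3 as a neighbour. N3 keeps the methoxymethyl group.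

That is all the drawing tells me. I turn to the calculation now. The level is B3LYP-D3(BJ)/def2-SVP in the gas phase, the energies are given in electronic energy and a barrier is counted from the complex of the two partners, unless something else is named. By bond order is meant the Wiberg bond order in the IAO basis, by charge the IAO charge.

Where does the transition state lie on the path? 31% of the stretch of the path in which the bonds change lies before the transition state. I look at N3, C9, N4 and C2 there. At 31% of the stretch of the path in which the bonds change, the electronic energy at B3LYP-D3(BJ)/def2-SVP in the gas phase is 21.3 kcal/mol above the complex of the two partners, with N3-C9 at 2.18 Å (bond order 0.28), N4-C2 at 2.19 Å (0.29).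

How high is the climb? The calculation gives a barrier of 21.3 kcal/mol above the complex of the two partners, in electronic energy at B3LYP-D3(BJ)/def2-SVP in the gas phase. Beside it stands a barrier of 24.5 kcal/mol above the complex of the two partners, in electronic energy at ωB97M-V/def2-TZVP//B3LYP-D3(BJ)/def2-SVP in the gas phase.

How far have the bond changes come at the transition state? Judged by how far the bond changes have come at the transition state, 22% on average (under 40% early, over 60% late), the transition state is early; the per cent of the stretch says where it lies on the way, which is another measure.

Which of N3-C9 and N4-C2 has come further at that point? At the transition state, N3-C9 and N4-C2 are about equally far along.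

And along the whole path, do these two bonds change together or one after the other? Along the path N3-C9 and N4-C2 change together.

I go on to the same four atoms, N3 with C9 and N4 with C2. At 98% of the stretch of the path in which the bonds change, the electronic energy at B3LYP-D3(BJ)/def2-SVP in the gas phase is 46.2 kcal/mol below the complex of the two partners, with N3-C9 at 1.45 Å (bond order 1.17), N4-C2 at 1.41 Å (1.24). The point at 98% of that stretch is not the path's end: its energy stands 19.0 kcal/mol above the minimum at the product end of the path. The step as a whole has a -65.2 kcal/mol reaction energy between the minima at the two ends of the path, in electronic energy at B3LYP-D3(BJ)/def2-SVP in the gas phase.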